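`[N-:5]=[N+:9]=[O:8].COc1ccccc1C[C:3]#[CH:2]`

Two bonds have to be made in this step, O8-C3 and N5-C2, and you can read both off the reaction as drawn: `[N-:5]=[N+:9]=[O:8].COc1ccccc1C[C:3]#[CH:2]>>COc1ccccc1C[c:3]1[o:8][n:9][n:5][cH:2]1`. As drawn, from left to right, this step is a 1,3-dipolar cycloaddition of nitrous oxide to an alkyne.

What are you looking at on the left? Nitrous oxide is a chain of three atoms, N5, N9 and O8, with N9 in the middle; as drawn, N5 carries the negative formal charge and N9 the positive one. Its partner is a terminal alkyne, with the triple bond between C2 and C3. What sits on those two carbons? C2 carries one hydrogen, and C3 carries a methylene group leading to a benzene ring, with a methoxy group on the ring carbon next to that attachment. Which end of the chain goes where? The oxygen end, O8, takes the substituted carbon C3, and the nitrogen end, N5, takes C2. And what do you find on the right? You find one molecule, with a new ring of five atoms and no formal charges left. What has to be broken? No pair of bonded atoms comes apart as drawn. O8-N9 drops to a single bond, and C3-C2, triple on the left, is a ring bond on the right.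

Throughout this class two molecules become one; a reaction energy here is the product side's energy less the reactant side's, taken between the separate, relaxed molecules of the two sides; the level is B3LYP-D3(BJ)/def2-SVP in the gas phase, for geometries and harmonic frequencies too. The electronic reaction energy of this step, -48.4 kcal/mol, becomes -44.8 kcal/mol with zero-point energy: the correction amounts to +3.6 kcal/mol. The correction is a change in zero-point energy, the energy that every vibration keeps even at absolute zero: two molecules end as one, so free motion has turned into further vibrations, and the product side holds more zero-point energy. Whatever the class, over 22,029 computed steps in which two molecules become one, the largest with 28 non-hydrogen atoms, the middle one of the corrections is +4.5 kcal/mol; four in five stay between +3.4 kcal/mol and +5.6 kcal/mol; for a step whose class is not counted, that gives: electronic reaction energy plus 4.5 kcal/mol, margin 1.1 kcal/mol. That margin comes from the classes counted, most of them cycloadditions, and holds less often outside them. In this one class 56 steps are counted: median correction +3.5 kcal/mol, four fifths of them between +3.2 kcal/mol and +3.9 kcal/mol; this step lies inside that range. For a further step of the class: add 3.5 kcal/mol to its electronic reaction energy to obtain the one with zero-point energy; margin 0.4 kcal/mol, that range's farthest reach from its median; the two margins come from how far the corrections scatter; the error of the level itself is in neither. For this step the count of molecules alone leads to -43.9 kcal/mol, the calculation to -44.8 kcal/mol: a gap of 0.9 kcal/mol, inside the count's margin of 1.1 kcal/mol. Worked with the class's median, -48.4 kcal/mol plus 3.5 kcal/mol comes to -44.9 kcal/mol, 0.1 kcal/mol from the computed -44.8 kcal/mol, inside the class's margin of 0.4 kcal/mol; of the two the class's rule lands nearer.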